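`[N-:9]=[N+:7]=[O:4].COC(=O)O[CH:3]=[CH2:8]`

Ring to keep in view: at the saddle point the reacting atoms form a ring of five atoms, O4, N7, N9, C8 and C3, and the reaction as drawn is `[N-:9]=[N+:7]=[O:4].COC(=O)O[CH:3]=[CH2:8]>>COC(=O)O[C@@H:3]1[O:4][N:7]=[N:9][CH2:8]1`. As drawn, from left to right, this step is a 1,3-dipolar cycloaddition of nitrous oxide to an alkene. Nitrous oxide, `[N-:9]=[N+:7]=[O:4]`, is an open chain of three atoms: N9 at one end carries the formal minus charge, N7 in the middle carries the formal plus charge, and O4 at the other end is drawn double to N7. The alkene, `COC(=O)O[CH:3]=[CH2:8]`, has its double bond between C3 and C8. C3 carries the oxygen of a methyl carbonate group, and C8 is a bare methylene end. Two bonds form, O4-C3 and N9-C8. C3-C8 drops to a single bond, and O4-N7 drops to a single bond. New in the product, `COC(=O)O[C@@H:3]1[O:4][N:7]=[N:9][CH2:8]1`, is a neutral five-membered ring, with C3 now a stereocentre bearing O4, the carbonate oxygen and one hydrogen, and C8 a methylene bonded to N9. Both barriers start from the separated molecules; B3LYP-D3(BJ)/def2-SVP, gas phase, is the level of geometries, harmonic frequencies and energies alike; in this class two molecules meet at the saddle point. The energy that vibrations keep at absolute zero, the zero-point energy, differs between starting point and saddle point: that difference is added to the electronic barrier. +1.1 kcal/mol: that is the correction of this step, whose barrier is 22.9 kcal/mol in electronic energy and 24.0 kcal/mol with zero-point energy. Four in five of 284 counted steps of the class show a correction from +0.7 kcal/mol to +1.2 kcal/mol, median +1.0 kcal/mol; this step's correction lies inside that range. Expect a further step's barrier with zero-point energy to be its electronic barrier plus 1.0 kcal/mol, with a margin of 0.3 kcal/mol, as in at least four of five counted steps of the class. This step's own sum, 23.9 kcal/mol, misses the computed 24.0 kcal/mol by 0.1 kcal/mol: inside the margin.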